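The dipole `CC(=O)/[CH:6]=[N+:2](\C)[CH2-:5]` carries an acetyl group on C6 and a methyl group on N2, and its other carbon end, C5, is a methylene end. The alkene `CO[CH:8]=[CH2:3]` has an unsubstituted end, C3, and a substituted end, C8, which holds a methoxy group. In the other member of this pair the alkene is `C[CH:8]=[CH2:3]`, with a methyl group on C8 and the dipole unchanged. The reaction as drawn for the methoxy member is `CC(=O)/[CH:6]=[N+:2](\C)[CH2-:5].CO[CH:8]=[CH2:3]>>CO[C@H:8]1[CH2:5][N:2](C)[C@H:6](C(C)=O)[CH2:3]1`, in which C6-C3 forms and C5-C8 forms. The varied group sits directly on an atom of a forming bond.

The forecaster reasoned that the acetyl group would lower the empty orbital of the dipole and make the alkene the donor partner. It then took C6 for the electrophilic end, which is probably a mistake: the acetyl group stabilizes negative charge on C6, so the electrophilic end is more likely C5. A methoxy group on C8 should raise the filled orbital of the alkene and push electron density onto C3. On the forecaster's premise, that polarization would suit the approach of C3 to C6. The oxygen should also stabilize positive charge on C8. The forecaster judged that a methyl group would do these things only weakly. It concluded that the electronic effect would give the methoxy member the lower barrier. The forecaster also guessed a size for that gap.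

What follows is electronic energy at ωB97M-V/def2-TZVP on geometries from B3LYP-D3(BJ)/def2-SVP in the gas phase, with each barrier counted from the separated molecules, wherever nothing else is named. The blind forecast that the methoxy member would have the lower barrier does not hold: the barrier in electronic energy above the separated molecules at ωB97M-V/def2-TZVP//B3LYP-D3(BJ)/def2-SVP in the gas phase for the methyl member, 5.0 kcal/mol, is lower than that for the methoxy member, 8.7 kcal/mol. On the size of the gap, the blind forecast of 3.0 kcal/mol for the gap by which the methoxy member would lie below the other, both barriers taken in electronic energy above the separated molecules at ωB97M-V/def2-TZVP//B3LYP-D3(BJ)/def2-SVP in the gas phase, came out 6.7 kcal/mol too large. In the calculation, the barrier in electronic energy above the separated molecules at ωB97M-V/def2-TZVP//B3LYP-D3(BJ)/def2-SVP in the gas phase of the methoxy member lies 3.7 kcal/mol above that of the methyl member. For comparison, the barrier in electronic energy above the separated molecules at B3LYP-D3(BJ)/def2-SVP in the gas phase for the methyl member, 1.8 kcal/mol, is lower than that for the methoxy member, 5.5 kcal/mol.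

The two transition states come next. Bond orders are Wiberg bond orders in the IAO basis and charges are IAO charges, at B3LYP-D3(BJ)/def2-SVP. The transition state is early in both members. The varied group stands on C8. The bond to look at next is C5-C8, the new bond at that atom. The two members are about the same in the C5-C8 distance and the charge on C6, all at the transition state. At the other new bond, C6-C3 at the transition state of the methyl member, 2.45 Å, is longer than that bond at the transition state of the methoxy member, 2.35 Å. Within each transition state the two distances can be set against each other: C5-C8 at the transition state of the methyl member, 2.27 Å, is shorter than C6-C3, 2.45 Å, and C6-C3 at the transition state of the methoxy member, 2.35 Å, is longer than C5-C8, 2.29 Å. At the transition state of the methoxy member, C5-C8 and C6-C3 are about equally far along.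

The charges bring in the atom that bears the group. On that atom, C8, the charge on C8 at the transition state of the methyl member, -0.15 e, is more negative than that at the transition state of the methoxy member, 0.03 e. At C5, the other end of the same new bond, the charge on C5 at the transition state of the methoxy member, -0.24 e, is more negative than that at the transition state of the methyl member, -0.21 e.

The methoxy member ends in `CO[C@@H]1C[C@@H](C(C)=O)N(C)C1` and the methyl member in `CC(=O)[C@@H]1C[C@@H](C)CN1C`. Between these ends and the starting molecules, the reaction energy in electronic energy between the separate, relaxed molecules of the two sides at ωB97M-V/def2-TZVP//B3LYP-D3(BJ)/def2-SVP in the gas phase for the methoxy member, -55.5 kcal/mol, is higher than that for the methyl member, -60.8 kcal/mol.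

Does the barrier go along with the C6-C3 distance at the transition state?

In this pair the lower barrier in electronic energy above the separated molecules at ωB97M-V/def2-TZVP//B3LYP-D3(BJ)/def2-SVP in the gas phase goes with the longer C6-C3 distance at the transition state.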